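`O=[C:8]1[O:1][CH2:6][C@@H:5]1O`

The bonds at stake are C5-C8, C6-O1, C5-C6 and O1-C8, between the atoms labelled in `O=[C:8]1[O:1][CH2:6][C@@H:5]1O>>O[CH:5]=[CH2:6].O=[C:8]=[O:1]`. In this step a carbon-carbon bond breaks, a carbon-oxygen bond breaks, a carbon-carbon single bond becomes a double bond and a carbon-oxygen single bond becomes a double bond; the steps of its class, steps that start from one molecule, taken from two public data sets and computed anew, all share this pattern of bonds between the same elements. In the steps of one class the same bonds change and the same ones share an atom; the members have at most 9 non-hydrogen atoms.

What is the starting molecule? It is `O=C1OC[C@@H]1O`, a four-membered cyclic ester that carries a hydroxyl group on its ring.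

How is the ring built? It runs from the carbonyl carbon C8 through the ester oxygen O1 to C6, then on to C5, which is bonded to C8.

What sits at the reacting atoms? C8 bears a doubly bonded oxygen outside the ring. C6 is a methylene carbon with two hydrogens. C5 is a stereocentre that bears the hydroxyl group and one hydrogen. O1 has C8 and C6 as its two neighbours.

Which bonds are lost? C5-C8 breaks and C6-O1 breaks. These two ring bonds share no atom, and the one molecule comes apart into two fragments: C5 with C6, and C8 with O1.

What is new in the products? C5-C6 rises to a double bond in `[CH2:6]=[CH:5]O`, vinyl alcohol, whose C5 bears the hydroxyl group. O1-C8 rises to a double bond in `O=[C:8]=[O:1]`, carbon dioxide, where C8 now bears two doubly bonded oxygens.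

Electronic energies in the gas phase, barriers from the minimum at the reactant end of the path; both levels on geometries from B3LYP-D3(BJ)/def2-SVP.

39.0 kcal/mol at B3LYP/def2-SVP, 38.4 kcal/mol at B3LYP-D3(BJ)/def2-SVP: this step's barrier moves by -0.6 kcal/mol between the two. The class's own record, 99 steps computed alike: a median move of -0.5 kcal/mol, eight of ten from -0.8 kcal/mol to -0.2 kcal/mol: this step lies inside that span. For a next step of this class computed alike, add the class's median to its barrier at B3LYP/def2-SVP and allow 0.3 kcal/mol either way for the barrier at B3LYP-D3(BJ)/def2-SVP: of the steps counted, eight of ten or more bear that out. This step's own barriers, 39.0 kcal/mol at B3LYP/def2-SVP and 38.4 kcal/mol at B3LYP-D3(BJ)/def2-SVP, differ by 0.6 kcal/mol; with the median added the sum reads 38.5 kcal/mol and misses by 0.1 kcal/mol: within the allowance. This step belongs to the 99 steps counted.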